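Groups come first when I read the reaction as drawn, `CC(=O)N(C)[C@H]1C[C@@H:8]2[CH:1]=[N:4][C@@:6]1(C)[N:7]=[N:9]2>>CC(=O)N(C)[C@H]1C[CH:8]=[CH:1][N:4]=[C:6]1C.[N:9]#[N:7]`. The step drawn here, read from left to right, is a retro-Diels-Alder loss of dinitrogen from the bicyclic adduct of an azine and an alkene. C6 carries a methyl group, and its ring neighbour, a carbon with one hydrogen, carries an amide nitrogen that also bears a methyl group and an acetyl group. C8 and C1 each carry one hydrogen, and C8 is also bonded to a ring methylene. The reactant has two bridgeheads, C6 and C8, joined by three two-atom bridges: C1 and N4 with a double bond between them, N7 and N9 with a double bond between them, and the methylene with the amide-bearing carbon. Two bonds break, C6-N7 and N9-C8. N7 and N9 leave as dinitrogen, one of the two products, with a triple bond between them. The other product is a six-membered ring of five carbons and N4. In that ring, C1-N4 drops to a single bond, C6-N4 rises to a double bond, and C8-C1 rises to a double bond. No new bond joins atoms that were unbonded in the reactant. The reactant is drawn with three stereocentres, C6, C8 and the amide-bearing carbon; the ring product is drawn with one, the amide-bearing carbon. Electronic energies in the gas phase are used throughout; the geometries come from B3LYP-D3(BJ)/def2-SVP and stay the same at both levels; a reaction energy is the difference between the separate, relaxed molecules of the two sides. From B3LYP-D3(BJ)/def2-SVP to ωB97M-V/def2-TZVP this step's reaction energy goes from -31.7 kcal/mol to -34.8 kcal/mol: the reaction energy shifts by -3.1 kcal/mol. In this class, with 538 steps counted, the median shift is -3.1 kcal/mol and eight of ten fall between -3.6 kcal/mol and -2.4 kcal/mol; this step is among those counted and lies inside that span. For a further step of this class, the class's rule gives that step's reaction energy at ωB97M-V/def2-TZVP as the one at B3LYP-D3(BJ)/def2-SVP less 3.1 kcal/mol, usually to within 0.7 kcal/mol, that span's farthest reach from its median; what the margin covers is the shift's spread among the counted steps, not the error of either level. Worked on this step, -31.7 kcal/mol less 3.1 kcal/mol makes -34.8 kcal/mol: the value at ωB97M-V/def2-TZVP, to the tenth.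

How often such an estimate holds was counted on some computed cases of the class; for further cases it may hold less often.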